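What happens to the atoms in this step, and what margin do I keep on a further step of its class?

Let us start with what sits at the reacting atoms in the drawing, `O=[S:9]1(=O)[CH2:6][CH:2]=[CH:1][CH:3]=[C:7](C2CC2)[CH2:4]1>>O=[S:9]=O.C1CC1[C:7](/[CH:3]=[CH:1]\[CH:2]=[CH2:6])=[CH2:4]`. Sulfur S9 carries two oxygens and is bonded to two ring carbons, C6 and C4, each a methylene carbon with two hydrogens. Beside C6 stands C2, a carbon with one hydrogen, double-bonded to C1. Beside C4 stands C7, which bears the cyclopropyl group and is double-bonded to C3.

The step drawn here, read from left to right, is a cheletropic loss of sulfur dioxide from a 2,7-dihydrothiepine 1,1-dioxide to a hexa-1,3,5-triene whose middle double bond is cis along the chain.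

The left side holds a single molecule, `O=[S:9]1(=O)[CH2:6][CH:2]=[CH:1][CH:3]=[C:7](C2CC2)[CH2:4]1`, a ring of six carbons and one sulfur. The right side holds two molecules: sulfur dioxide, `O=[S:9]=O`, made up of S9 and its two oxygens, and the triene, `[CH2:6]=[CH:2]/[CH:1]=[CH:3]\[C:7](=[CH2:4])C1CC1`, an open chain of six carbons running C6, C2, C1, C3, C7, C4. C6-S9 breaks and C4-S9 breaks. C6-C2 rises to a double bond, C1-C3 rises to a double bond, and C7-C4 rises to a double bond. C2-C1 drops to a single bond, and C3-C7 drops to a single bond.

Reaction energies are differences between the separate, relaxed molecules of the two sides; electronic energies in the gas phase are used throughout; one set of geometries, optimised at B3LYP-D3(BJ)/def2-SVP, serves both levels. At B3LYP/def2-SVP this step's reaction energy is 8.3 kcal/mol; at B3LYP-D3(BJ)/def2-SVP it is 17.9 kcal/mol: the reaction energy shifts by +9.6 kcal/mol. For this class (137 counted steps), the shift has its median at +8.9 kcal/mol; +8.4 kcal/mol to +9.9 kcal/mol holds eight of ten; among those counted, this step lies inside that span. As to a further step of the class, the reaction energy at B3LYP-D3(BJ)/def2-SVP is estimated as the one at B3LYP/def2-SVP plus 8.9 kcal/mol, with a margin of 1.0 kcal/mol, as far as that span reaches from the median; it is the shift's spread that the margin measures: how near either level comes to the true value is another matter. Worked on this step, 8.3 kcal/mol plus 8.9 kcal/mol makes 17.2 kcal/mol; at B3LYP-D3(BJ)/def2-SVP the calculation gives 17.9 kcal/mol; the difference, 0.7 kcal/mol, is inside the margin; taken over unchanged, the value at B3LYP/def2-SVP would lie 9.6 kcal/mol from the one at B3LYP-D3(BJ)/def2-SVP.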